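A: Every bond, both rings of the saturated and aromatic core, and each stereocentre stay the same on both sides of this step, and a single drawing serves for start and end: `FC(c1c[c:5]([NH:1][C:6](=[O:3])[C@@H:4]2C[C@@H](CN2)n2nnc(-c3cnc(NC(=O)C)cc3)c2)ccc1Cl)(F)F`

B: No bond forms or breaks: this is a turn around the carbon-nitrogen bond in an N-aryl amide.

A: Let us read the neighbours of that axis. N1 carries H1 and a benzene ring through C5; that ring bears a chlorine opposite C5 and a trifluoromethyl group beside the chlorine. C6 carries O3 and joins C4 of a pyrrolidine ring whose nitrogen holds only hydrogen.

B: Further along that ring, another carbon holds a triazole through a ring nitrogen. The triazole leads through carbon to a pyridine, and the pyridine bears an acetylamino group on the carbon next to its nitrogen.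

A: All of that lies well away from the axis, on the far side of C4.

B: The origin of the energies and geometries is OrbMol v2 (a neural network potential).

A: The drawing leaves several things open. Which group takes the side of O3, and when does it change? How do the torsions run through the turn?

B: The side of O3 is held by C5 before the turn and by H1 after the turn. The torsion O3-C6-N1-H1 moves from about 180° before the turn to 56° at the transition state and to about 0° after the turn. The dihedral angle O3-C6-N1-C5 is about -15° before the turn, -71° at the transition state and about -175° after the turn. At the transition state C5 and H1 straddle the carbonyl plane and lean toward O3.

A: What happens to the bonds at the carbonyl carbon?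

B: C6-N1 passes from 1.36 Å through 1.45 Å at the transition state to 1.37 Å. C6-O3 is 1.21 Å before the turn, 1.20 Å in the transition state and 1.22 Å after the turn. C6-C4 passes from 1.53 Å through 1.52 Å in the transition state to 1.52 Å.

A: Does N1 keep its shape on the way?

B: The angle sum at N1 reads about 340° in the transition structure, against 359° before the turn and 360° after the turn.

A: Does the axis turn alone, or do neighbouring bonds join in?

B: A turn about C4-C6 comes with the motion, and a turn about N1-C5 comes with the motion.

A: What does the whole step cost?

B: Barriers count from the first minimum, in gas-phase electronic energy, unless noted.

A: The molecule pays a climb of 14.2 kcal/mol in electronic energy to the saddle point, and it faces a free energy barrier of 14.0 kcal/mol at 298 K and one atmosphere (low modes treated after Grimme).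

B: The barrier comes from a single starting conformer.

A: The final form sits under a return barrier of 7.7 kcal/mol in electronic energy. Counted from the start, the final form is 6.5 kcal/mol higher in electronic energy. In free energy at 298 K, end minus start is 5.7 kcal/mol.

B: OrbMol v2 imitates ωB97M-V/def2-TZVPD.

A: Every figure here belongs to this route through the saddle point.

B: Just one of the two ways over the top was calculated.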